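`C/[CH:11]=[CH:5]/[CH2:8][O:6][c:9]1cc[c:10](CO)[cH:1][cH:7]1`

Let us begin with the bonds. One bond has to be made, C7-C11, and one has to be broken, O6-C8. Look at the starting ether `C/[CH:11]=[CH:5]/[CH2:8][O:6][c:9]1cc[c:10](CO)[cH:1][cH:7]1`: O6 hangs on ring carbon C9, the methylene carbon C8 hangs on O6, and the chain runs on through C5 to C11, which carries the methyl group. C7 is the ring carbon next to C9. What else has to change when C11 attaches itself to C7? In the drawn structures C9-O6 rises to a double bond, and so does C8-C5, while C5-C11 drops to a single bond. The result is the ketone `C[C@@H:11]([CH:5]=[CH2:8])[C@H:7]1[C:9](=[O:6])C=C[C:10](CO)=[CH:1]1`, in which C7 carries a hydrogen and the new side chain.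

Which atoms take part at the saddle point? Six of the labelled atoms, C7, C9, O6, C8, C5 and C11, form a ring there, in the boat shape. C1 and C10 stand outside that ring, and a bond that changes lies there too.

Now you need a convention for the energies. Here it is: the level is B3LYP-D3(BJ)/def2-SVP in the gas phase and the energies are given in electronic energy, unless something else is named; a barrier is counted from the reactant at its lowest located minimum. The saddle point and the minima on both sides were optimised there, and every other level is a single point on those structures.

So the questions for you are these. How far does the barrier of this step differ when another level is named? Which way does each shift go?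

Take the levels one after another, starting with the one that keeps the basis set. In the calculation, going from B3LYP-D3(BJ)/def2-SVP to PBE0-D3(BJ)/def2-SVP//B3LYP-D3(BJ)/def2-SVP, in electronic energy in the gas phase, raises the barrier, counted from the reactant at its lowest located minimum, by 4.4 kcal/mol. Next in line, going from B3LYP-D3(BJ)/def2-SVP to ωB97M-V/def2-TZVP//B3LYP-D3(BJ)/def2-SVP, in electronic energy in the gas phase, raises the barrier, counted from the reactant at its lowest located minimum, by 6.8 kcal/mol. And for the remaining level, going from B3LYP-D3(BJ)/def2-SVP to ωB97X-D/def2-TZVP//B3LYP-D3(BJ)/def2-SVP, in electronic energy in the gas phase, raises the barrier, counted from the reactant at its lowest located minimum, by 6.2 kcal/mol.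

How high, then, are the barriers themselves? You get them in the same order: with the saddle point and the minima on both sides kept as optimised at B3LYP-D3(BJ)/def2-SVP, the barrier in electronic energy above the reactant at its lowest located minimum in the gas phase comes to 36.2 kcal/mol at B3LYP-D3(BJ)/def2-SVP, 40.6 kcal/mol at PBE0-D3(BJ)/def2-SVP, 43.0 kcal/mol at ωB97M-V/def2-TZVP and 42.4 kcal/mol at ωB97X-D/def2-TZVP.

What about the two sides of the step, ether against ketone? At the geometry's own level the computed result is a reaction energy of 13.0 kcal/mol in electronic energy between the separate, relaxed molecules of the two sides at B3LYP-D3(BJ)/def2-SVP in the gas phase. The second level yields a reaction energy of 13.3 kcal/mol in electronic energy between the separate, relaxed molecules of the two sides at PBE0-D3(BJ)/def2-SVP//B3LYP-D3(BJ)/def2-SVP in the gas phase. The third comes to a reaction energy of 10.1 kcal/mol in electronic energy between the separate, relaxed molecules of the two sides at ωB97M-V/def2-TZVP//B3LYP-D3(BJ)/def2-SVP in the gas phase. For the fourth you can write down a reaction energy of 10.2 kcal/mol in electronic energy between the separate, relaxed molecules of the two sides at ωB97X-D/def2-TZVP//B3LYP-D3(BJ)/def2-SVP in the gas phase.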